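Question: which bonds change in the step `O=[C:9]1[CH:1]=[CH:7][C@@H:5]1Oc1ccccc1>>O=[C:9]=[CH:1]/[CH:7]=[CH:5]/Oc1ccccc1`, and how high is its barrier?

Answer: C9-C5 has to break, and no bond forms between atoms that are unbonded in the reactant. C9-C1 rises to a double bond, C7-C5 rises to a double bond, and C1-C7 drops to a single bond. The reactant `O=[C:9]1[CH:1]=[CH:7][C@@H:5]1Oc1ccccc1` is a cyclobutenone, a four-membered ring of C9, C1, C7 and C5. C9 is the carbonyl carbon, C1 and C7 carry the ring double bond, and C5 is the saturated ring carbon between C7 and C9. C5 bears one hydrogen and the phenoxy group, and it is the stereocentre of the reactant. Cutting C9-C5 removes the ring and leaves an open chain of the same four carbons, running C9, C1, C7, C5. The carbonyl oxygen stays on C9 and the phenoxy group stays on C5. C9 now carries two double bonds, one to oxygen and one to C1: this is the ketene end of `O=[C:9]=[CH:1]/[CH:7]=[CH:5]/Oc1ccccc1`. The other end is an enol ether. C7-C5 is drawn trans, with C1 and the phenoxy oxygen on opposite sides, and C5 is a stereocentre no longer. The bookkeeping needs two electron pairs: the pair of C9-C5 ends up between C7 and C5, and the double-bond pair of C1-C7 ends up between C9 and C1. Reactant and product are neutral isomers, with one hydrogen each on C1, C7 and C5 on both sides of the arrow. The phenyl ring keeps all its bonds as drawn. This is a reorganisation within one molecule, with no partner and no leaving group. What remains to ask is the height of the saddle point between the ring and the open chain.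

Each number in a solvent rests on single points at the gas-phase geometries, in electronic energy at B3LYP-D3(BJ)/def2-SVP, and is set against the gas phase; the barrier is counted from the minimum at the reactant end of the path; up to 0.5 kcal/mol counts as about the same. For this ring opening the calculation finds a barrier of 19.6 kcal/mol in the gas phase. In the conductor-like model acetonitrile raises the barrier by 1.5 kcal/mol and toluene raises it by 0.8 kcal/mol. In SMD acetonitrile raises the barrier by 1.8 kcal/mol and toluene raises it by 1.2 kcal/mol. Which of the two continuum models is used, the conductor-like one or SMD, moves the barrier by no more than 0.5 kcal/mol for either solvent. By charge is meant the IAO charge. The labelled atoms are the four ring carbons as drawn, C9 the carbonyl carbon, C1 and C7 the alkene carbons and C5 the carbon bearing the phenoxy group; at them C9-C5 breaks, C9-C1 rises to a double bond, C7-C5 rises to a double bond and C1-C7 drops to a single bond. The labelled atoms bear about as much charge, whatever its sign, at the transition state as at the reactant end of the path. Take 100 steps computed alike whose labelled atoms bear about as much charge, signs aside, at the transition state: acetonitrile in the conductor-like model lowers the barrier in 51 of them, leaves it about the same in 33 and raises it in 16; this step is among the 16 with the higher barrier; in SMD acetonitrile raises this step's barrier.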